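What does this step do to its atoms, and how high is the barrier it has to pass?

Let us start from the drawing, `c1ccc([N+:4](=[CH2:6])[O-:7])cc1.C[C:3]#[C:1]C(F)F>>C[C:3]1=[C:1](C(F)F)[O:7][N:4](c2ccccc2)[CH2:6]1`. As drawn, from left to right, this step is a 1,3-dipolar cycloaddition of a nitrone to an alkyne.

Look at what sits on the reacting atoms. In the nitrone, N4 carries a phenyl ring and the formal positive charge, and it is double-bonded to C6, a methylene carbon with two hydrogens and no other substituent. O7 is attached to N4, carries the formal negative charge and has no other neighbour. The reacting chain therefore runs C6, N4, O7, with the phenyl ring on its middle atom. In the alkyne, the reacting atoms are the two carbons of the triple bond. C3 carries a methyl group and C1 a difluoromethyl group, so each end has one substituent, and the two substituents differ.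

Now pair the ends as the labels do. Two bonds form: C6-C3 joins the methylene carbon to the methyl-bearing alkyne carbon, and O7-C1 joins the oxygen to the carbon with the difluoromethyl group. C6-N4 drops to a single bond, and C3-C1 drops from a triple to a double bond. What is new in the product is a neutral five-membered ring, in which C1 bears O7 beside its difluoromethyl group and C3 bears C6 beside its methyl group.

On geometries from B3LYP-D3(BJ)/def2-SVP throughout: electronic energies in the gas phase, with barriers from the complex of the two partners. From B3LYP-D3(BJ)/def2-SVP to ωB97M-V/def2-TZVP this step's barrier goes from 12.3 kcal/mol to 15.3 kcal/mol: by +3.0 kcal/mol. In its class 55 steps are computed alike, median move +1.8 kcal/mol; eight of ten are found in the span from +0.7 kcal/mol to +3.2 kcal/mol: this step lies inside that span. What carries over to a next step computed alike is the barrier at B3LYP-D3(BJ)/def2-SVP plus the class's median, with an allowance of 1.4 kcal/mol, as an estimate of the barrier at ωB97M-V/def2-TZVP: for eight of ten or more of the counted steps the allowance was enough. This step's own barriers, 12.3 kcal/mol at B3LYP-D3(BJ)/def2-SVP and 15.3 kcal/mol at ωB97M-V/def2-TZVP, differ by 3.0 kcal/mol; the median puts the sum at 14.1 kcal/mol, a distance of 1.2 kcal/mol: within the allowance. This step does not belong to the 55 steps counted.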